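`CC(C)/[CH:4]=[S+:5]/[O-:1].C[C:3](C1CC1)=[CH2:2]`

Let us put the one change on the board: the group on C3. One alkene is `[CH2:2]=[C:3](C)C1CC1`, the cyclopropyl member, and the other is `[CH2:2]=[C:3](C)OC`, the methoxy member. Each meets the same partner, `CC(C)/C=[S+]/[O-]`. In the methoxy member an oxygen is bonded to C3; in the cyclopropyl member it is a carbon of a three-membered ring. Both keep a methyl group on C3.

With the atoms labelled, the cyclopropyl reaction is `CC(C)/[CH:4]=[S+:5]/[O-:1].C[C:3](C1CC1)=[CH2:2]>>CC(C)[C@H:4]1[S:5][O:1][CH2:2][C@@:3]1(C)C1CC1`, and the methoxy reaction is `CC(C)/[CH:4]=[S+:5]/[O-:1].CO[C:3](C)=[CH2:2]>>CO[C@@:3]1(C)[C@@H:4](C(C)C)[S:5][O:1][CH2:2]1`.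

We read off the drawing that C4-C3 forms and O1-C2 forms, closing a ring of five atoms: C4, S5, O1, C2 and C3. C3-C2 drops to a single bond, and C4-S5 drops to a single bond. C3 gains a bond, so the varied group stands directly on a reacting atom, while the methylene end, C2, carries nothing that varies.

That leaves us three questions. How high is each barrier? What happens at C3 itself, and what happens at the methylene end? Where does each step finish?

We begin with the barrier, and we need a convention for that: energies are given in electronic energy at ωB97M-V/def2-TZVP//B3LYP-D3(BJ)/def2-SVP in the gas phase and a barrier is counted from the separated molecules, unless something else is named. For the two climbs, going from the methoxy member to the cyclopropyl member lowers the barrier in electronic energy above the separated molecules at ωB97M-V/def2-TZVP//B3LYP-D3(BJ)/def2-SVP in the gas phase by 5.8 kcal/mol, from 29.1 kcal/mol to 23.3 kcal/mol.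

Now we turn to the two transition states, with one definition on the board: by bond order is meant the Wiberg bond order in the IAO basis, at B3LYP-D3(BJ)/def2-SVP. For their position on the path, the transition state is early in both members.

We take C4-C3 next, the bond that forms on the atom carrying the varied group, and then O1-C2 at the other end of the alkene. How far has each come in each member? The two members are about the same in the mean share of their change in bond order that the two forming bonds have made, the share of its change in bond order that C4-C3 has made, the share of its change in bond order that O1-C2 has made and the synchronicity, all at the transition state. Setting the two new bonds against each other, at the transition state of the cyclopropyl member, O1-C2 and C4-C3 are about equally far along.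

Then we go to the end of the step, the ring compounds `CC(C)[C@H]1SOC[C@@]1(C)C1CC1` and `CO[C@]1(C)COS[C@@H]1C(C)C`. Here the reaction energy in electronic energy between the separate, relaxed molecules of the two sides at ωB97M-V/def2-TZVP//B3LYP-D3(BJ)/def2-SVP in the gas phase for the methoxy member, -26.5 kcal/mol, is higher than that for the cyclopropyl member, -31.7 kcal/mol.

We close by writing the barriers up again, in a second reading: the barrier in electronic energy above the separated molecules at B3LYP-D3(BJ)/def2-SVP in the gas phase for the cyclopropyl member, 11.5 kcal/mol, is lower than that for the methoxy member, 16.4 kcal/mol.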